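Notes on `FC(F)[CH2:1][OH:4].c1coc([CH:3]=[O:8])n1>>FC(F)[CH:1]=[O:4].c1coc([CH2:3][OH:8])n1`: H1-C3 and H4-O8 have to form, H1-C1 and O4-H4 have to break.

The step drawn here, read from left to right, is an uncatalysed transfer of two hydrogens from an alcohol to a carbonyl group.

Reading the structures. On the left stand the alcohol `[OH:4][CH2:1]C(F)F` and the aldehyde `[O:8]=[CH:3]c1ncco1`. In the alcohol, C1 carries the difluoromethyl group, the hydroxyl oxygen O4 and the hydrogen H1, and O4 carries H4. In the aldehyde, C3 is the carbonyl carbon and O8 the carbonyl oxygen; C3 sits on the ring carbon lying between the oxygen and the nitrogen of a five-membered ring. H1 has to go from C1 to C3, and H4 from O4 to O8. C1-O4 rises to a double bond, giving `O=CC(F)F`. C3-O8 drops to a single bond, giving `OCc1ncco1`.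

The saddle point and the minima on both sides were optimised at B3LYP-D3(BJ)/def2-SVP, and every other level in these notes is a single point on those geometries. What is open: how much does the barrier of this one saddle point differ from level to level? Which way does each shift go, and how large is it? What happens to the reaction energy?

For these notes, unless the sentence names something else, read every energy as electronic energy at B3LYP-D3(BJ)/def2-SVP in the gas phase and every barrier as measured from the separated molecules.

Order of the levels: the one that keeps the basis set of the reference, then the one that keeps its functional and dispersion term, then the one with a new functional and a new basis set. For the level that keeps the basis set, going from B3LYP-D3(BJ)/def2-SVP to B3LYP/def2-SVP//B3LYP-D3(BJ)/def2-SVP, in electronic energy in the gas phase, raises the barrier, counted from the separated molecules, by 4.0 kcal/mol. For the level that changes only the basis set, going from B3LYP-D3(BJ)/def2-SVP to B3LYP-D3(BJ)/6-31G(d)//B3LYP-D3(BJ)/def2-SVP, in electronic energy in the gas phase, raises the barrier, counted from the separated molecules, by 3.3 kcal/mol. For the level with both parts new, going from B3LYP-D3(BJ)/def2-SVP to PBE0-D3(BJ)/def2-TZVP//B3LYP-D3(BJ)/def2-SVP, in electronic energy in the gas phase, raises the barrier, counted from the separated molecules, by 1.3 kcal/mol.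

And the barriers themselves? The reference number from the calculation is a 25.5 kcal/mol barrier at B3LYP-D3(BJ)/def2-SVP in the gas phase, in electronic energy, above the separated molecules. Taking the levels in their order again, there is a 29.5 kcal/mol barrier at B3LYP/def2-SVP//B3LYP-D3(BJ)/def2-SVP in the gas phase, in electronic energy, above the separated molecules. Next comes a 28.8 kcal/mol barrier at B3LYP-D3(BJ)/6-31G(d)//B3LYP-D3(BJ)/def2-SVP in the gas phase, in electronic energy, above the separated molecules. Last comes a 26.8 kcal/mol barrier at PBE0-D3(BJ)/def2-TZVP//B3LYP-D3(BJ)/def2-SVP in the gas phase, in electronic energy, above the separated molecules.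

Now the reaction energies, with the two product molecules set against the two reactant molecules. The reference value is a 7.4 kcal/mol reaction energy at B3LYP-D3(BJ)/def2-SVP in the gas phase, in electronic energy, between the separate, relaxed molecules of the two sides. Keeping the order of the barriers, the computed list goes on with a 7.6 kcal/mol reaction energy at B3LYP/def2-SVP//B3LYP-D3(BJ)/def2-SVP in the gas phase, in electronic energy, between the separate, relaxed molecules of the two sides. Then there is an 8.0 kcal/mol reaction energy at B3LYP-D3(BJ)/6-31G(d)//B3LYP-D3(BJ)/def2-SVP in the gas phase, in electronic energy, between the separate, relaxed molecules of the two sides. The closing value is a 6.5 kcal/mol reaction energy at PBE0-D3(BJ)/def2-TZVP//B3LYP-D3(BJ)/def2-SVP in the gas phase, in electronic energy, between the separate, relaxed molecules of the two sides. Outside that comparison, ωB97M-V/def2-TZVP, which benchmarks usually find more accurate, gives this step a barrier of 34.0 kcal/mol on the same geometries.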